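In the reaction as drawn, `C/[N:8]=[N+:3](\C)[N-:5]c1cccc(Cl)c1.C[C:6]#[CH:2]>>C[N:8]1[N:3](C)[N:5](c2cccc(Cl)c2)[CH:2]=[C:6]1C`, methyl groups sit on two of the three nitrogens of the first molecule. In this chain of three nitrogens, N8 at one end carries a methyl group, and the middle atom N3 carries a second methyl group and a formal positive charge. N5 at the other end carries a formal negative charge and a phenyl ring. That ring has a chlorine atom meta to the carbon attached to N5. N8 is joined to N3 by a double bond, and N5 is joined to N3 by a single bond. The second molecule is propyne: C6 carries a methyl group, C2 carries one hydrogen, and a triple bond joins the two carbons. Two bonds form. The N8-C6 bond forms between the methyl-bearing end nitrogen and the methyl-bearing carbon of propyne, and the N5-C2 bond forms between the aryl-bearing nitrogen and the terminal carbon. N8-N3 drops to a single bond, and C6-C2 drops from a triple to a double bond. The product holds a new, uncharged five-membered ring of three nitrogens in a row and two carbons.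

We have computed 46 reactions of this reaction's class ourselves and counted them into a card (a summary in numbers, counted over reactions of one class); as drawn, each of them is a 1,3-dipolar cycloaddition of an azimine to an alkyne; all of them pair an azimine that bears methyl groups on its middle nitrogen and one end nitrogen and a group on the other, with a terminal alkyne; the card takes, of each reaction, the path that bonds the substituted carbon of the alkyne to the methyl-bearing end nitrogen of the dipole; they have 15 to 19 non-hydrogen atoms in all. At ωB97M-V/def2-TZVP//B3LYP-D3(BJ)/def2-SVP in the gas phase, all energies are electronic; a barrier counts from the separated molecules. The card's median barrier is 13.3 kcal/mol, and eight of ten of its barriers lie between 10.8 kcal/mol and 17.9 kcal/mol. The card checks itself: one member is left out and estimated by the median of the rest, and so each in turn; the mean miss is 2.4 kcal/mol, and for 48% of the members the estimate comes within two kcal/mol. For this reaction the estimate, the median of the other members, is 13.3 kcal/mol. This reaction's own calculation finds a barrier of 17.8 kcal/mol. Against the card's middle eight tenths this barrier lies at the span's upper edge, within 0.1 kcal/mol of that end. By 4.5 kcal/mol the estimate is too low: a miss larger than the card's mean error, 2.4 kcal/mol. At the saddle point, the card has N8-C6 between 2.08 Å and 2.27 Å in eight of ten reactions and estimates 2.14 Å; calculated: 2.12 Å; the card has N5-C2 between 2.05 Å and 2.25 Å in eight of ten reactions and estimates 2.16 Å; calculated: 2.16 Å. The estimate has the two forming bonds equally long to within 0.03 Å; in the calculation N5-C2 is the longer.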